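`C[CH:6]=[O:1].C[C@@H:7](N)O`

Two bonds have to be made here, C7-C6 and H7-O1, and one has to go: C7-H7 breaks. The partners are acetaldehyde, `C[CH:6]=[O:1]`, and the small amino alcohol `C[C@@H:7](N)O`. C7 is the carbon that carries a methyl group, an amino group, a hydroxyl group and the hydrogen H7. C6 is the carbonyl carbon and O1 its oxygen. In the product, `C[C@H:6]([OH:1])[C@:7](C)(N)O`, C7 is joined to C6, the former H7 sits on O1, and C6-O1 drops to a single bond. All of this is written as one step.

At the saddle point the reacting atoms C7, H7, O1 and C6 form a ring of four atoms. The geometries, those of the saddle point and of the minima on both sides, were optimised at B3LYP-D3(BJ)/def2-SVP; every other level is a single point on them.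

How high is the barrier for handing H7 across such a ring while the new carbon-carbon link is made? And how far does the answer depend on the level that is asked? A word on conventions comes before any energy: the level is B3LYP-D3(BJ)/def2-SVP in the gas phase and the energies are given in electronic energy, unless something else is named; a barrier is counted from the separated molecules.

For the geometry's own level, the calculation finds a barrier in electronic energy above the separated molecules at B3LYP-D3(BJ)/def2-SVP in the gas phase that comes to 72.9 kcal/mol. With the dispersion term left out, the same structures give a barrier in electronic energy above the separated molecules at B3LYP/def2-SVP//B3LYP-D3(BJ)/def2-SVP in the gas phase that comes to 78.3 kcal/mol. Next in the list of levels comes a barrier in electronic energy above the separated molecules at M06-2X/def2-TZVP//B3LYP-D3(BJ)/def2-SVP in the gas phase that comes to 75.7 kcal/mol. The fourth and final entry is a barrier in electronic energy above the separated molecules at ωB97M-V/def2-TZVP//B3LYP-D3(BJ)/def2-SVP in the gas phase that comes to 76.8 kcal/mol.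

Now the shifts against the geometry's own level, in the same order. As for the dispersion term, at B3LYP-D3(BJ)/def2-SVP, in electronic energy, the D3(BJ) dispersion term lowers the barrier, counted from the separated molecules, by 5.5 kcal/mol. For the next level, in electronic energy in the gas phase, the change from B3LYP-D3(BJ)/def2-SVP to M06-2X/def2-TZVP//B3LYP-D3(BJ)/def2-SVP raises the barrier, counted from the separated molecules, by 2.8 kcal/mol. Finally, in electronic energy in the gas phase, the change from B3LYP-D3(BJ)/def2-SVP to ωB97M-V/def2-TZVP//B3LYP-D3(BJ)/def2-SVP raises the barrier, counted from the separated molecules, by 3.9 kcal/mol.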